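`[CH2:1]=[N+:7]=[N-:6].CC(=O)c1ccc([C:4]#[CH:3])cc1`

We start with what stays the same in both reactions. The partner `[CH2:1]=[N+:7]=[N-:6]` is common to both, and in each case it adds across a carbon-carbon triple bond with a hydrogen on C3. On the board we write `[CH2:1]=[N+:7]=[N-:6].CC(=O)c1ccc([C:4]#[CH:3])cc1>>CC(=O)c1ccc([C:4]2=[CH:3][CH2:1][N:7]=[N:6]2)cc1` for the 4-acetylphenyl member and `[CH2:1]=[N+:7]=[N-:6].c1coc([C:4]#[CH:3])n1>>c1coc([C:4]2=[CH:3][CH2:1][N:7]=[N:6]2)n1` for the oxazol-2-yl member. Two bonds form in the same step, C1-C3 and N6-C4, and they close a ring of five atoms: C1, C3, C4, N6 and N7. C1-N7, drawn double at the start, drops to a single bond. C3-C4 goes from triple to double in the drawing.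

What changes is the group on C4: a 4-acetylphenyl group in one reaction, an oxazol-2-yl group in the other. C4 gains a bond in the step, and the group sits directly on that reacting atom. What does this do to the barrier? Which of the two new bonds has come further at each saddle point? What happens to the charges on the reacting atoms, and where does the step end?

We need energies now. Here the level is ωB97M-V/def2-TZVP//B3LYP-D3(BJ)/def2-SVP in the gas phase, energies are told in electronic energy and a barrier is measured from the separated molecules, save where something else is named. In the calculation, from the oxazol-2-yl member to the 4-acetylphenyl member the barrier in electronic energy above the separated molecules at ωB97M-V/def2-TZVP//B3LYP-D3(BJ)/def2-SVP in the gas phase goes up by 1.5 kcal/mol, from 14.3 kcal/mol to 15.8 kcal/mol.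

Next we look at each transition state, beginning with the bond at C4, the atom that carries the group, and setting it beside its partner bond. The charges are IAO charges and the bond orders are of Wiberg's kind, in the IAO basis, at B3LYP-D3(BJ)/def2-SVP. At the transition state of the oxazol-2-yl member, C1-C3 is further along than N6-C4. Turning to the 4-acetylphenyl group on C4, C1-C3 is further along than N6-C4 at the transition state of the 4-acetylphenyl member.

Where on the path do these saddle points stand? The transition state is early in both members. Now the remaining measures of the reacting atoms and the two forming bonds. The two members are about the same in the mean share of their change in bond order that the two forming bonds have made, the charge on C1, the charge on N6, the charge on C4 and the synchronicity, all at the transition state.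

That leaves C3, the alkyne carbon at the far end from the group. At these computed structures, the charge on C3 at the transition state of the 4-acetylphenyl member, -0.22 e, is more negative than that at the transition state of the oxazol-2-yl member, -0.19 e.

Where does the step end? By the calculation, the reaction energy in electronic energy between the separate, relaxed molecules of the two sides at ωB97M-V/def2-TZVP//B3LYP-D3(BJ)/def2-SVP in the gas phase for the oxazol-2-yl member, -59.9 kcal/mol, is lower than that for the 4-acetylphenyl member, -58.1 kcal/mol.

We close on the barriers again, this time from the method that gave the geometries. Computed that way, the barrier in electronic energy above the separated molecules at B3LYP-D3(BJ)/def2-SVP in the gas phase for the oxazol-2-yl member, 10.7 kcal/mol, and that for the 4-acetylphenyl member, 11.5 kcal/mol, are about the same.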